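The forecaster could see the drawn structures, the bonds that change, the method and the medium, and it could see no number from the calculation. That is about what a synthetic chemist has when a new substrate lands on the desk. The step as drawn is `C[S@:3](=[O:2])[CH2:9]/[CH:6]=[CH:7]/c1ccccn1>>C[S:3][O:2][C@H:7](c1ccccn1)[CH:6]=[CH2:9]`.

Start with the left side. S3 carries a methyl group, the oxygen O2 and the allylic carbon C9. C9 is joined to C6, C6 is double-bonded to C7, and C7 also carries a pyridyl ring. On the right side, O2 links S3 to C7, S3 still has its methyl group, and C6 and C9 make up a vinyl group on C7. The changes can be read straight off the drawing: C7-O2 forms, C9-S3 breaks, C6-C9 rises to a double bond, and C7-C6 and S3-O2 each drop to a single bond. The step drawn here, read from left to right, is a [2,3]-sigmatropic rearrangement of an allylic sulfoxide or selenoxide (the Mislow-Evans type).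

From the structures alone, one would expect a single cyclic event. The forecaster pictured S3, O2, C7, C6 and C9 as a ring of five atoms at the transition state. It reasoned that the sulfoxide oxygen would act as an internal nucleophile toward C7. The forecaster argued that no charges had to be created or separated, so the barrier should stay within reason.

Two effects of the pyridyl ring were then weighed against each other. The forecaster thought the ring would stabilize the reactant through conjugation with the double bond. It reasoned that this conjugation would be lost in the product, and it expected that loss to push the barrier up. The same ring should also stabilize partial positive character at C7 as O2 approaches, and that should keep the barrier from climbing too far.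

On the geometry, the forecaster expected C7-O2 to be rather short for a bond still being made. It argued that sulfur is soft and able to spread charge, so the breaking C9-S3 bond should give way easily. The forecaster concluded that the transition state would be central, neither clearly like the reactant nor clearly like the product. It guessed one figure for the barrier and one distance each for C7-O2 and C9-S3.

Turning to the calculation, what follows is electronic energy at ωB97M-V/def2-TZVP on geometries from B3LYP-D3(BJ)/def2-SVP in the gas phase wherever nothing else is named, with each barrier counted from the reactant at its lowest located minimum. How high is the climb? The calculation gives a barrier of 25.8 kcal/mol in electronic energy above the reactant at its lowest located minimum at ωB97M-V/def2-TZVP//B3LYP-D3(BJ)/def2-SVP in the gas phase. The blind forecast of 26.0 kcal/mol for the barrier in electronic energy above the reactant at its lowest located minimum at ωB97M-V/def2-TZVP//B3LYP-D3(BJ)/def2-SVP in the gas phase lies 0.2 kcal/mol over the calculated value and counts as a hit.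

Now the new bond. The product has a C7-O2 distance of 1.43 Å at the product end of the path. The saddle point has a C7-O2 distance of 2.05 Å at the transition state. The forecast of 2.05 Å for C7-O2 is exactly the calculated value and counts as a hit.

Next comes the bond that breaks. The drawn reactant has a C9-S3 distance of 1.90 Å at the reactant end of the path. The optimised saddle point has a C9-S3 distance of 2.62 Å at the transition state. The forecast of 2.35 Å for C9-S3 is 0.27 Å shorter than the calculated value.

Distances are only one way to look at a saddle point, and bonding is the other. Here, the bond orders are of Wiberg's kind, in the IAO basis and the charges are IAO charges, at B3LYP-D3(BJ)/def2-SVP. The two bonds drawn as forming and breaking carry a C7-O2 bond order of 0.37 at the transition state and a C9-S3 bond order of 0.26. Around the ring, the structure has a C6-C9 bond order of 1.58, a C7-C6 bond order of 1.34 and an S3-O2 bond order of 1.15.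

How far has each bond come? On the oxygen side, C7-O2 has made 37% of its change in bond order. On the sulfur side, C9-S3 has made 67% of its change in bond order. At the transition state, C9-S3 is further along than C7-O2. The two forming and breaking bonds have made 52% of their change in bond order on average at the transition state. The blind forecast that the transition state would be central holds: the saddle point is central.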